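Student: How high is the barrier when the cyano group of `C/N=C(\N)[C@](C)(N)C#N` moves from carbon to nitrogen, and what does the transition state look like?

Let me begin with what a forecaster could see ahead of any calculation, and what stayed hidden. Visible were the two drawn structures, `C/[N:1]=[C:9](\N)[C@:3](C)(N)[C:7]#N` and `C[N:1]([C:7]#N)/[C:9](N)=[C:3](\C)N`, the list of bonds that change, and the method to be used. Hidden was every energy, every length and every bond order. From the drawing alone anyone can read the following. C3 is a carbon with four different neighbours: a methyl group, an amino group, the cyano carbon C7 and the amidine carbon C9. C9 carries its own amino group and is doubly bonded to N1, which bears a methyl group. In the product C7 sits on N1. The bond N1-C7 forms and the bond C3-C7 breaks. In the drawing, C3-C9 rises to a double bond and C9-N1 drops to a single bond. The reacting atoms N1, C9, C3 and C7 make a ring of four atoms at the transition state.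

Now the forecast. The forecaster reasoned that loosening the bond from C3 to the cyano group would leave a cation spread over the amino groups and N1, but it was mistaken to count the amino group on C9, which sits on the middle carbon of the azaallyl unit and cannot share the charge by resonance. It thought that the departing cyano group would carry negative charge well. The forecaster pictured an ion pair, with cyanide sliding across a stabilised cation, and it expected such a polar shift to cost less than a purely covalent one. The barrier was therefore expected to be moderate. For the geometry, the forecaster argued that a bridging cyanide of this sort should stand at a long distance from both ends. It expected the forming bond to be the slightly shorter of the two, since it thought of the nitrogen end as the richer anchor. With two partial bonds of like length, the forecaster concluded that the transition state would be central.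

We turn to the calculation, and we start with geometry. The reactant has a C3-C7 distance of 1.48 Å at the reactant end of the path. The optimised saddle point has a single imaginary frequency of 390i cm-1, and it shows an N1-C7 distance of 1.46 Å at the transition state. On this forming bond, the forecast of 2.10 Å for N1-C7 was 0.64 Å too long. For scale, the finished cyanamide has an N1-C7 distance of 1.33 Å at the product end of the path. The bond that is being given up comes with a C3-C7 distance of 1.95 Å at the transition state. The forecast of 2.20 Å for C3-C7 was 0.25 Å too long.

How far has each bond come? A convention is needed here: the charges are IAO charges and the bond orders are of Wiberg's kind, in the IAO basis, at B3LYP-D3(BJ)/def2-SVP. With that settled, N1-C7 has made 74% of its change in bond order at the transition state, and C3-C7 has made 55% of its change in bond order. The motion along the imaginary mode is shared out in its own way: C3-C7 makes up 84% of the stretching of the two forming and breaking bonds in the imaginary mode. For the pair as a whole, on average the two forming and breaking bonds stand at 65% of their change in bond order at the transition state. As to where the saddle point lies on the path, the blind forecast that the transition state would be central does not hold: the transition state is late.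

The charges can be followed atom by atom. N1 starts with a charge of -0.37 e on N1 at the reactant end of the path and has a charge of -0.13 e on N1 at the transition state. C3 goes from a charge of 0.10 e on C3 at the reactant end of the path to a charge of -0.03 e on C3 at the transition state. The migrating carbon has a charge of 0.11 e on C7 at the reactant end of the path and a charge of 0.11 e on C7 at the transition state.

That leaves your question about the height. A word on conventions: the level is M06-2X/def2-TZVP//B3LYP-D3(BJ)/def2-SVP in the gas phase and the energies are given in electronic energy, unless something else is named; a barrier is counted from the minimum at the reactant end of the path. Between the two minima the computation finds a 12.7 kcal/mol reaction energy in electronic energy between the minima at the two ends of the path at M06-2X/def2-TZVP//B3LYP-D3(BJ)/def2-SVP in the gas phase. The climb to the four-membered saddle point comes out as a barrier of 59.5 kcal/mol in electronic energy above the minimum at the reactant end of the path at M06-2X/def2-TZVP//B3LYP-D3(BJ)/def2-SVP in the gas phase. Set against that number, the blind forecast of 32.0 kcal/mol for the barrier in electronic energy above the minimum at the reactant end of the path at M06-2X/def2-TZVP//B3LYP-D3(BJ)/def2-SVP in the gas phase was 27.5 kcal/mol too low.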